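I start with the drawing: `C/[N+:1]([O-:8])=[CH:3]/c1ccccc1F.FC[C:4]#[CH:5]>>C[N:1]1[O:8][C:4](CF)=[CH:5][C@@H:3]1c1ccccc1F`.

I look at the left side. C3 carries one hydrogen and a benzene ring with a fluorine on the ring carbon next to the point of attachment. C3 is double-bonded to N1. N1 carries a methyl group and O8, with the positive formal charge on N1 and the negative one on O8. Now the other partner. C5 is the terminal carbon and keeps its hydrogen. C4 carries the fluoromethyl group, and C4 and C5 share a triple bond.

Now the right side. C3 is bonded to C5, and O8 is bonded to C4. So C3-C5 forms and O8-C4 forms. C3-N1 drops to a single bond, and C4-C5 drops from a triple to a double bond. C3 now bears four different groups: hydrogen, the ring, N1 and C5. I have the connections, and I commit to them.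

The step drawn here, read from left to right, is a 1,3-dipolar cycloaddition of a nitrone to an alkyne.

At the saddle point the reacting atoms form a ring of five atoms. That saddle point and the minima on both sides were optimised at B3LYP-D3(BJ)/def2-SVP. Every other level here is a single point on those geometries. Two questions are open. What does each change of level do to the barrier? How high is the barrier at each level?

The level is B3LYP-D3(BJ)/def2-SVP in the gas phase, the energies are given in electronic energy and a barrier is counted from the separated molecules, unless something else is named. I change one thing at a time. I begin by taking the dispersion term off. Going from B3LYP-D3(BJ)/def2-SVP to B3LYP/def2-SVP//B3LYP-D3(BJ)/def2-SVP, in electronic energy in the gas phase, raises the barrier, counted from the separated molecules, by 7.5 kcal/mol. Now I put it back and change the basis set alone. Going from B3LYP-D3(BJ)/def2-SVP to B3LYP-D3(BJ)/def2-TZVP//B3LYP-D3(BJ)/def2-SVP, in electronic energy in the gas phase, raises the barrier, counted from the separated molecules, by 4.7 kcal/mol. Next I return to the basis set of the geometry and swap the functional. Going from B3LYP-D3(BJ)/def2-SVP to PBE0-D3(BJ)/def2-SVP//B3LYP-D3(BJ)/def2-SVP, in electronic energy in the gas phase, lowers the barrier, counted from the separated molecules, by 1.6 kcal/mol. Last, I keep that new functional and change the basis set as well. Going from B3LYP-D3(BJ)/def2-SVP to PBE0-D3(BJ)/def2-TZVP//B3LYP-D3(BJ)/def2-SVP, in electronic energy in the gas phase, raises the barrier, counted from the separated molecules, by 2.5 kcal/mol.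

That settles the shifts. Now the barriers themselves, in the same order, with the geometry's own level in front. On the geometries optimised at B3LYP-D3(BJ)/def2-SVP, the saddle point's and those of the minima on both sides, the barrier in electronic energy above the separated molecules in the gas phase comes to 8.3 kcal/mol at B3LYP-D3(BJ)/def2-SVP, 15.8 kcal/mol at B3LYP/def2-SVP, 13.0 kcal/mol at B3LYP-D3(BJ)/def2-TZVP, 6.7 kcal/mol at PBE0-D3(BJ)/def2-SVP and 10.8 kcal/mol at PBE0-D3(BJ)/def2-TZVP.

One question remains: how much energy separates the two sides of the step? I take the levels in the same order. The calculation gives a reaction energy of -46.1 kcal/mol at B3LYP-D3(BJ)/def2-SVP in the gas phase, in electronic energy, between the separate, relaxed molecules of the two sides. Next comes a reaction energy of -39.6 kcal/mol at B3LYP/def2-SVP//B3LYP-D3(BJ)/def2-SVP in the gas phase, in electronic energy, between the separate, relaxed molecules of the two sides. Then I have a reaction energy of -38.8 kcal/mol at B3LYP-D3(BJ)/def2-TZVP//B3LYP-D3(BJ)/def2-SVP in the gas phase, in electronic energy, between the separate, relaxed molecules of the two sides. The fourth entry is a reaction energy of -53.8 kcal/mol at PBE0-D3(BJ)/def2-SVP//B3LYP-D3(BJ)/def2-SVP in the gas phase, in electronic energy, between the separate, relaxed molecules of the two sides. I close with a reaction energy of -48.2 kcal/mol at PBE0-D3(BJ)/def2-TZVP//B3LYP-D3(BJ)/def2-SVP in the gas phase, in electronic energy, between the separate, relaxed molecules of the two sides.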